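What can be trusted without a calculation is the drawing. In `C/[CH:9]=[CH:6]/[CH:3]=[CH:8]\[C:4](C1CCC1)=[C:7]=O>>C[C@H:9]1[CH:6]=[CH:3][CH:8]=[C:4](C2CCC2)[C:7]1=O`, a methyl group sits on C9 and a cyclobutyl group stands on C4, directly next to C7, which carries the oxygen. As drawn, from left to right, this step is a six-electron ring closure of a dienylketene to a cyclohexa-2,4-dienone.

What has to happen? C7 and C9 are joined in the product, so a ring closes, and C7-C9 is the new bond. The ring as drawn in the product has six members. C4-C8 and C3-C6 each rise to a double bond. C7-C4, C8-C3 and C6-C9 each drop to a single bond. None of this says how far each change has gone at the top of the path, or how high that top is, so each has to be asked in turn.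

How close have the two ring-closing carbons come? The optimised structure has C7-C9 at 2.22 Å at the transition state, and the path ends with C7-C9 at 1.54 Å at the product end of the path. A distance alone leaves the bonding open. The bond orders are of Wiberg's kind, in the IAO basis and the charges are IAO charges, at B3LYP-D3(BJ)/def2-SVP. The new bond stands as C7-C9 with a bond order of 0.27 at the transition state, and C7-C9 has made 27% of its change in bond order.

What of the bonds drawn single in the reactant and double in the product? For these the calculation has C4-C8 with a bond order of 1.26 at the transition state and C3-C6 with a bond order of 1.27. And those drawn double in the reactant? Here stand C7-C4 with a bond order of 1.43 at the transition state, C8-C3 with a bond order of 1.56 and C6-C9 with a bond order of 1.57.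

Does charge shift on the ring-closing carbons on the way up? The calculation has C7 with a charge of 0.43 e at the reactant end of the path and then C7 with a charge of 0.37 e at the transition state. Its partner shows C9 with a charge of -0.12 e at the reactant end of the path and then C9 with a charge of -0.15 e at the transition state.

Where on the path does all this lie? The saddle point is early. Is there any intermediate stop along the way? The path runs in one stage.

Now the height of the climb. The level is B3LYP-D3(BJ)/def2-TZVP//B3LYP-D3(BJ)/def2-SVP in the gas phase and the energies are given in electronic energy, unless something else is named; a barrier is counted from the reactant at its lowest located minimum. How much of the answer hangs on the method? In the calculation, with the saddle point and the minima on both sides kept as optimised at B3LYP-D3(BJ)/def2-SVP, the barrier in electronic energy above the reactant at its lowest located minimum in the gas phase comes to 8.7 kcal/mol at B3LYP-D3(BJ)/def2-SVP, 10.9 kcal/mol at B3LYP/6-31G(d), 10.2 kcal/mol at M06-2X/6-31G(d), 11.8 kcal/mol at ωB97X-D/6-311+G(d,p) and 10.2 kcal/mol at B3LYP-D3(BJ)/def2-TZVP.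

Does a surrounding continuum change the figure? Going from the gas phase to the SMD (solvation model based on density) continuum model of acetonitrile at B3LYP-D3(BJ)/def2-SVP, in electronic energy, moves the barrier, counted from the reactant at its lowest located minimum, by 0.1 kcal/mol, which counts as about the same. Going from the gas phase to the SMD (solvation model based on density) continuum model of toluene at B3LYP-D3(BJ)/def2-SVP, in electronic energy, moves the barrier, counted from the reactant at its lowest located minimum, by 0.1 kcal/mol, which counts as about the same.

One question remains: where does the step end? The ring closure comes out with a reaction energy of -23.8 kcal/mol in electronic energy between the separate, relaxed molecules of the two sides at B3LYP-D3(BJ)/def2-TZVP//B3LYP-D3(BJ)/def2-SVP in the gas phase.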